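`O=[C:4]1[CH:2]=[C:5](c2ccccc2)[C@@H:3]1C(F)(F)F>>O=[C:4]=[CH:2]/[C:5](c1ccccc1)=[CH:3]\C(F)(F)F`

`O=[C:4]1[CH:2]=[C:5](c2ccccc2)[C@@H:3]1Cl>>O=[C:4]=[CH:2]/[C:5](c1ccccc1)=[CH:3]\Cl`

Read from left to right, both reactions drawn here are of one class: each is an electrocyclic ring opening of a cyclobutenone to a vinylketene.

The same frame serves the trifluoromethyl member and the chloro member: a four-membered carbon ring that holds a ketone, a ring double bond and a phenyl group. In each reactant the ring runs from the carbonyl carbon C4 to C2, which carries a hydrogen, on to C5, which carries the phenyl group, then to C3, which carries a hydrogen and the varied group, and back to C4. The drawn ring double bond lies between C2 and C5. One bond breaks in both reactions: C4-C3, and with it the ring opens. No bond forms between atoms that were previously unconnected. C4-C2 rises to a double bond, which gives the ketene unit with the oxygen on C4. C5-C3 rises to a double bond. C2-C5 drops to a single bond. The one group that differs stands on C3: a trifluoromethyl group in the trifluoromethyl member, a chloro group in the chloro member. That atom is one end of the bond that breaks: the group is attached directly to a reacting atom. Each product is an open-chain vinylketene, with the phenyl group on C5 and with a hydrogen and the varied group on the vinyl terminus C3.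

The energies at both levels rest on the geometries optimised at B3LYP-D3(BJ)/def2-SVP; all barriers here are electronic energies in the gas phase; which barrier is the lower is said only for gaps over 1.0 kcal/mol; for either member a barrier is the height above the reactant at its lowest located minimum.

At B3LYP-D3(BJ)/def2-SVP the barrier is 25.3 kcal/mol for the trifluoromethyl member and 32.5 kcal/mol for the chloro member: the trifluoromethyl member has the lower one, by 7.2 kcal/mol.

The trifluoromethyl member comes to a barrier of 27.1 kcal/mol at ωB97M-V/def2-TZVP, the chloro member to one of 34.5 kcal/mol; the trifluoromethyl member's is the lower by 7.4 kcal/mol.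

The change from B3LYP-D3(BJ)/def2-SVP to ωB97M-V/def2-TZVP moves the trifluoromethyl member's barrier by +1.8 kcal/mol and the chloro member's by +2.0 kcal/mol; the gap between the two, counted as the chloro member's barrier less the trifluoromethyl member's, changes from +7.2 kcal/mol to +7.4 kcal/mol, by 0.2 kcal/mol.

Across 350 counted pairs of 307 reactions in this class, a gap moves by 0.5 kcal/mol in the median where a barrier moves by 3.1 kcal/mol (sizes alone), and by 0.9 kcal/mol or less in eight pairs of ten; among the 237 pairs with a called gap at B3LYP-D3(BJ)/def2-SVP the order is the same at ωB97M-V/def2-TZVP for 192, the other way round for none and too close to call for 45; this pair is among those counted.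

Should a further pair of this class come up, what the gap is at B3LYP-D3(BJ)/def2-SVP serves as the estimate at ωB97M-V/def2-TZVP, and 0.9 kcal/mol is what eight of ten keep within; against a gap's 0.5 kcal/mol, a barrier's own median move is 3.1 kcal/mol: twice as much or more; the 0.9 kcal/mol comes from the spread of the gaps' moves and holds nothing of the error of either level.

Worked on this pair: a move of 0.2 kcal/mol, within the 0.9 kcal/mol that eight of ten keep; the pair's order holds: the trifluoromethyl member has the lower barrier at B3LYP-D3(BJ)/def2-SVP and at ωB97M-V/def2-TZVP.

How often such an estimate holds was counted on some computed cases of the class; for further cases it may hold less often.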